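`C[c:6]1[cH:1][cH:3]c(=O)o[cH:4]1.CC(C)(C)[C:8]#[CH:9]`

The ring partner `C[c:6]1[cH:1][cH:3]c(=O)o[cH:4]1` is the same in all five members. Its C3 carries a hydrogen and stands next to the lactone carbonyl carbon. Its C4 also carries a hydrogen; it is bonded to the ring oxygen and stands next to C6, which bears the methyl group. The other partner is a terminal alkyne, in which C9 carries a hydrogen and C8 carries the group that varies. That group therefore sits directly on a reacting atom. Two bonds form, C3-C8 and C4-C9. In every member the substituted alkyne carbon meets the carbon next to the carbonyl, and the hydrogen-bearing alkyne carbon meets the carbon next to the ring oxygen. The ester unit then spans C3 and C4 as a bridge, as the tert-butyl member shows: `C[c:6]1[cH:1][cH:3]c(=O)o[cH:4]1.CC(C)(C)[C:8]#[CH:9]>>CC(C)(C)[C:8]1=[CH:9][C@H:4]2OC(=O)[C@@H:3]1[CH:1]=[C:6]2C`. In the drawn product C8-C9 is a double bond, C1-C6 rises to a double bond, and C3-C1 and C6-C4 drop to single bonds.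

The members differ only in what is attached to C8. The tert-butyl member joins C8 to a saturated carbon bearing three methyl groups. The dimethoxyboryl member joins C8 to boron, which bears two methoxy groups. The 4-nitrophenyl, 2-thienyl and 2-pyridyl members join C8 to a ring carbon. In the 4-nitrophenyl ring the nitro group stands opposite the point of attachment. In the 2-thienyl and 2-pyridyl rings a sulfur and a nitrogen, respectively, stand directly next to the attached carbon. Four members place a carbon on C8, and one places boron there.

The forecaster reasoned that the pyranone would be a diene made electron-poor by its built-in ester group. The forecaster reasoned that the barrier would depend mostly on how well the group would lower the empty orbital of the alkyne and on how much room it would take up at C8. The forecaster expected the empty orbital on boron to pull electron density strongly from the alkyne, and it judged the dimethoxyboryl group to be compact at C8. The 4-nitrophenyl ring would also lower the empty orbital and should come next. The 2-pyridyl ring was thought to withdraw electron density less strongly than a nitro-bearing ring and should sit a little above it. The forecaster expected the 2-thienyl ring to donate into the alkyne and to raise the empty orbital, which would place it higher still. The tert-butyl group would offer no conjugation and should donate weakly. The forecaster reasoned that its three methyl groups would hinder the approach of C3 and that its barrier would top the others.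

How high are the barriers? Barriers are counted from the separated molecules; unless something else is named they are given in electronic energy, in the gas phase, at ωB97M-V/def2-TZVP//B3LYP-D3(BJ)/def2-SVP. The blind forecast that the barriers would rise in the order the dimethoxyboryl member, the 4-nitrophenyl member, the 2-pyridyl member, the 2-thienyl member and the tert-butyl member does not hold: in rising order of the barrier in electronic energy above the separated molecules at ωB97M-V/def2-TZVP//B3LYP-D3(BJ)/def2-SVP in the gas phase: the dimethoxyboryl member, 19.1 kcal/mol; the 2-pyridyl member, 20.9 kcal/mol; the 4-nitrophenyl member, 22.3 kcal/mol, and the tert-butyl member, 23.2 kcal/mol, about the same; the 2-thienyl member, 24.9 kcal/mol. Across the series the calculation gives a range of 5.8 kcal/mol between the lowest and the highest value of the barrier in electronic energy above the separated molecules at ωB97M-V/def2-TZVP//B3LYP-D3(BJ)/def2-SVP in the gas phase in the series.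

Now the reaction energies. In rising order of the reaction energy in electronic energy between the separate, relaxed molecules of the two sides at ωB97M-V/def2-TZVP//B3LYP-D3(BJ)/def2-SVP in the gas phase: the 2-pyridyl member, -44.0 kcal/mol; the 2-thienyl member, -41.7 kcal/mol, and the tert-butyl member, -41.5 kcal/mol, and the 4-nitrophenyl member, -41.2 kcal/mol, about the same; the dimethoxyboryl member, -36.1 kcal/mol. Does the reaction energy go along with the barrier here?

Among the five members, in four of the seven pairs that differ in both, the lower barrier in electronic energy above the separated molecules at ωB97M-V/def2-TZVP//B3LYP-D3(BJ)/def2-SVP in the gas phase goes with the higher reaction energy between the separate, relaxed molecules of the two sides, in the other three with the lower: the two do not go one way together; in two further pairs the barrier differs though the reaction energy does not.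

Next comes the transition state itself. By bond order is meant the Wiberg bond order in the IAO basis, by charge the IAO charge, at B3LYP-D3(BJ)/def2-SVP. The transition state is early in all five members. In the two members that join C8 to a saturated carbon or to boron, the two forming bonds have made 32% of their change in bond order on average at the transition state of the tert-butyl member, and the two forming bonds have made 35% of their change in bond order on average at the transition state of the dimethoxyboryl member. For the three ring-bearing groups, the two forming bonds have made 33% of their change in bond order on average at the transition state of the 4-nitrophenyl member; the two forming bonds have made 33% of their change in bond order on average at the transition state of the 2-pyridyl member; the two forming bonds have made 32% of their change in bond order on average at the transition state of the 2-thienyl member.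

How evenly do the two forming bonds share that change? In rising order of the synchronicity at the transition state: the 2-thienyl member, 0.41; the 4-nitrophenyl member, 0.54, and the 2-pyridyl member, 0.59, about the same; the dimethoxyboryl member, 0.66; the tert-butyl member, 0.78. Bond by bond, at the transition state of the 4-nitrophenyl member, C4-C9 is further along than C3-C8, and at the transition state of the 2-pyridyl member, C4-C9 is further along than C3-C8. Turning to sulfur and boron, at the transition state of the 2-thienyl member, C3-C8 is less advanced than C4-C9, and at the transition state of the dimethoxyboryl member, C3-C8 is less advanced than C4-C9.

How is charge shared out over the reacting carbons? At the substituted alkyne carbon, in rising order of the charge on C8 at the transition state: the dimethoxyboryl member, -0.12 e; the tert-butyl member, -0.01 e, and the 4-nitrophenyl member, 0.00 e, and the 2-pyridyl member, 0.01 e, and the 2-thienyl member, 0.01 e, about the same. One atom along, in rising order of the charge on C9 at the transition state: the tert-butyl member, -0.24 e; the 2-pyridyl member, -0.21 e, and the 4-nitrophenyl member, -0.21 e, and the 2-thienyl member, -0.20 e, and the dimethoxyboryl member, -0.20 e, about the same. On the pyranone, the tert-butyl member carries C3 with a charge of -0.20 e at the transition state of the tert-butyl member and C4 with a charge of 0.10 e. The dimethoxyboryl member carries C3 with a charge of -0.18 e at the transition state of the dimethoxyboryl member and C4 with a charge of 0.10 e.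

The remaining quantity is a length, the gap between the two carbons that meet at the varied group. In rising order of the length of C3-C8 at the transition state: the tert-butyl member, 2.48 Å; the dimethoxyboryl member, 2.55 Å; the 2-pyridyl member, 2.60 Å; the 4-nitrophenyl member, 2.67 Å; the 2-thienyl member, 2.93 Å. Does the C3-C8 distance at the transition state go along with the barrier?

Among the five members, in seven of the nine pairs that differ in both, the lower barrier in electronic energy above the separated molecules at ωB97M-V/def2-TZVP//B3LYP-D3(BJ)/def2-SVP in the gas phase goes with the shorter C3-C8 distance at the transition state, in the other two with the longer.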